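A forecast of this step could rest on the structures alone. The forecaster saw the two molecules, the bonds that change, the level, the medium and the question put to it; it saw no number of the calculation, neither an energy nor a length. The reaction as drawn is `C[N:5]=[N+:3]=[N-:2].Fc1cc(F)cc(C[C:8]#[CH:6])c1>>C[n:5]1[n:3][n:2][cH:6][c:8]1Cc1cc(F)cc(F)c1`. The step drawn here, read from left to right, is a 1,3-dipolar cycloaddition of an azide to an alkyne. Partner A is `C[N:5]=[N+:3]=[N-:2]`, which bears N2, N3 and N5, and partner B is `[CH:6]#[C:8]Cc1cc(F)cc(F)c1`, which bears C6 and C8.

The structures settle several things at once. N5 carries a methyl group, and N5, N3 and N2 form a chain. C6 is the terminal carbon of the triple bond, while C8 carries a methylene group that leads to a difluorophenyl ring. Two new bonds form, N5-C8 and N2-C6, and the product holds a ring of five atoms. In that ring the methyl-bearing N5 and the benzyl-bearing C8 are neighbours. Three questions then arise: how long the two new bonds are at the transition state, where that point lies along the path, and how high the barrier is.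

The forecaster mistook N2 for the more electron-rich end of the azide, which is in fact the methyl-bearing N5, and reasoned that C6 would be the more accessible end of the alkyne. It expected N2-C6 to be somewhat more advanced at the transition state. The methyl and benzyl groups should keep N5-C8 the longer of the two. The forecaster expected a strongly exothermic ring closure, so the transition state should lie early on the path. The forecaster reasoned that the azide would have to bend and that the alkyne would have to lose part of its triple-bond character before the new bonds began to pay back. The forecaster judged that this cost would make up the barrier.

The calculation locates a saddle point with a single imaginary frequency of 434i cm-1. The optimised structure has N5-C8 at 2.23 Å at the transition state. The forecast of 2.28 Å for N5-C8 turned out 0.05 Å too long, which counts as a hit. The second forming bond comes out as N2-C6 at 2.12 Å. The forecast of 2.20 Å for N2-C6 turned out 0.08 Å too long, which counts as a hit.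

How far the bonding has come is the next matter. The bond orders are of Wiberg's kind, in the IAO basis and the charges are IAO charges, at B3LYP-D3(BJ)/def2-SVP. The two forming bonds appear as N5-C8 with a bond order of 0.26 at the transition state and N2-C6 with a bond order of 0.33. Within the azide and the alkyne the calculation has N5-N3 with a bond order of 1.47, N3-N2 with a bond order of 2.08 and C8-C6 with a bond order of 2.53. N5-C8 has made 21% of its change in bond order, and N2-C6 has made 24% of its change in bond order. On average the two forming bonds stand at 22% of their change in bond order. The blind forecast that the transition state would be early holds: the saddle point is early.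

Orbital energies offer a further view of the two partners. The gap from the HOMO of partner A to the LUMO of partner B at B3LYP-D3(BJ)/def2-SVP, 6.3 eV, and the gap from the HOMO of partner B to the LUMO of partner A at B3LYP-D3(BJ)/def2-SVP, 6.2 eV, are about the same.

Turning to energies, the setting, unless another is named: electronic energy, ωB97M-V/def2-TZVP//B3LYP-D3(BJ)/def2-SVP, the gas phase, with a barrier measured from the complex of the two partners. The cost of reaching the saddle-point geometry divides between the partners: the electronic distortion energy of partner A at B3LYP-D3(BJ)/def2-SVP in the gas phase, 18.8 kcal/mol, is larger than that of partner B, 8.4 kcal/mol. Against that cost stands an electronic interaction energy of -15.1 kcal/mol between the two distorted partners at the transition state at B3LYP-D3(BJ)/def2-SVP in the gas phase. For the step as a whole the calculation gives a reaction energy of -70.8 kcal/mol at ωB97M-V/def2-TZVP//B3LYP-D3(BJ)/def2-SVP in the gas phase, in electronic energy, between the minima at the two ends of the path.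

Five levels bear on the height of the saddle point, and keeping the structures of the saddle point and of the minima on both sides as B3LYP-D3(BJ)/def2-SVP gave them, the barrier in electronic energy above the complex of the two partners in the gas phase is 19.1 kcal/mol at B3LYP-D3(BJ)/def2-SVP, 24.7 kcal/mol at M06-2X/6-311+G(d,p), 18.3 kcal/mol at PBE0-D3(BJ)/def2-SVP, 25.2 kcal/mol at ωB97X-D/def2-TZVP and 23.6 kcal/mol at ωB97M-V/def2-TZVP. The blind forecast of 26.5 kcal/mol for the barrier in electronic energy above the complex of the two partners at ωB97M-V/def2-TZVP//B3LYP-D3(BJ)/def2-SVP in the gas phase turned out 2.9 kcal/mol too high.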